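As drawn, `Br[C:7]#[N+:3][O-:6].C[C:9](c1cccc(C(F)(F)F)c1)=[CH2:4]>>C[C@:9]1(c2cccc(C(F)(F)F)c2)[C:7](Br)=[N:3][O:6][CH2:4]1` places a bromine atom on C7, next to N3 and its oxygen O6, and places a methyl group and a ring bearing a meta trifluoromethyl group on C9, next to the bare methylene end C4. As drawn, from left to right, this step is a 1,3-dipolar cycloaddition of a nitrile oxide to an alkene. Two bonds form, C7-C9 and O6-C4. C9-C4 drops to a single bond, and C7-N3 drops from a triple to a double bond. The product holds a five-membered ring of C9, C7, N3, O6 and C4, with bromine still on C7 and with four carbon neighbours on C9.

How high should the climb to this ring be? The forecaster reasoned that C7 was the electrophilic end of the dipole and C4 the nucleophilic end of the alkene. It reasoned that the drawn pairing of C7 with C9 ran against that polarity. The methyl and aryl groups on C9 should make that carbon harder to approach. The trifluoromethyl group was expected to weaken the nucleophilicity of the alkene. Bromine was expected to make the dipole less reactive. All of these should push the barrier upward.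

The forecaster also reasoned that exchanging two pi bonds for two new single bonds should release a great deal of energy. It expected the lost conjugation between ring and alkene to take some of that back, but the step should stay strongly downhill.

The setting, unless another is named: electronic energy, ωB97M-V/def2-TZVP//B3LYP-D3(BJ)/def2-SVP, the gas phase, with a barrier measured from the separated molecules. The climb to the saddle point comes out as a barrier of 10.9 kcal/mol above the separated molecules, in electronic energy at ωB97M-V/def2-TZVP//B3LYP-D3(BJ)/def2-SVP in the gas phase. The blind forecast of 17.0 kcal/mol for the barrier in electronic energy above the separated molecules at ωB97M-V/def2-TZVP//B3LYP-D3(BJ)/def2-SVP in the gas phase lies 6.1 kcal/mol over the calculated value.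

That figure depends on the method used for the energy. Keeping the structures of the saddle point and of the minima on both sides as B3LYP-D3(BJ)/def2-SVP gave them, the barrier in electronic energy above the separated molecules in the gas phase is 5.9 kcal/mol at B3LYP-D3(BJ)/def2-SVP, 3.4 kcal/mol at B3LYP-D3(BJ)/6-31G(d), 10.1 kcal/mol at M06-2X/6-31G(d), 6.7 kcal/mol at PBE0-D3(BJ)/def2-SVP and 10.9 kcal/mol at ωB97M-V/def2-TZVP. From B3LYP-D3(BJ)/def2-SVP to B3LYP-D3(BJ)/6-31G(d)//B3LYP-D3(BJ)/def2-SVP the barrier, counted from the separated molecules, falls by 2.5 kcal/mol; both barriers are in electronic energy in the gas phase. Next, from B3LYP-D3(BJ)/def2-SVP to M06-2X/6-31G(d)//B3LYP-D3(BJ)/def2-SVP the barrier, counted from the separated molecules, rises by 4.2 kcal/mol; both barriers are in electronic energy in the gas phase. Then, from B3LYP-D3(BJ)/def2-SVP to PBE0-D3(BJ)/def2-SVP//B3LYP-D3(BJ)/def2-SVP the barrier, counted from the separated molecules, moves by 0.8 kcal/mol: the two values count as about the same; both barriers are in electronic energy in the gas phase.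

Two continuum treatments of each of two solvents complete the comparison. First, going from the gas phase to a conductor-like polarizable continuum model of acetonitrile at B3LYP-D3(BJ)/def2-SVP, in electronic energy, raises the barrier, counted from the separated molecules, by 1.7 kcal/mol. Next, going from the gas phase to the SMD (solvation model based on density) continuum model of acetonitrile at B3LYP-D3(BJ)/def2-SVP, in electronic energy, moves the barrier, counted from the separated molecules, by 0.9 kcal/mol: the two values count as about the same. Then, going from the gas phase to a conductor-like polarizable continuum model of toluene at B3LYP-D3(BJ)/def2-SVP, in electronic energy, moves the barrier, counted from the separated molecules, by 0.9 kcal/mol: the two values count as about the same. Finally, going from the gas phase to the SMD (solvation model based on density) continuum model of toluene at B3LYP-D3(BJ)/def2-SVP, in electronic energy, raises the barrier, counted from the separated molecules, by 1.1 kcal/mol.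

The path then reaches the ring. The step delivers a -48.4 kcal/mol reaction energy between the minima at the two ends of the path, in electronic energy at ωB97M-V/def2-TZVP//B3LYP-D3(BJ)/def2-SVP in the gas phase. The same ends show a -38.3 kcal/mol reaction energy between the minima at the two ends of the path, in electronic energy at B3LYP-D3(BJ)/def2-SVP in the gas phase. The calculation also has a -54.9 kcal/mol reaction energy between the separate, relaxed molecules of the two sides, in electronic energy at ωB97M-V/def2-TZVP//B3LYP-D3(BJ)/def2-SVP in the gas phase. The blind forecast of -40.0 kcal/mol for the reaction energy in electronic energy between the separate, relaxed molecules of the two sides at ωB97M-V/def2-TZVP//B3LYP-D3(BJ)/def2-SVP in the gas phase lies 14.9 kcal/mol over the calculated value.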